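The reactant `C/C=C(/C)CC` is an open-chain alkene, written with labels as `C/[C:1](=[CH:9]/[CH3:6])[CH2:7]C`. C1 and C9 share the double bond. C1 bears a methyl group and is joined to C7, a carbon that carries a methyl group of its own and the hydrogen H7. C9 is joined to C6, the end carbon of the chain, which holds H6.

Which bonds must change? The products are the diene `[CH2:6]=[CH:9]/[C:1](C)=[CH:7]\C` and dihydrogen. C6-H6 breaks and C7-H7 breaks, while H7-H6 forms. In the carbon chain C9-C6 rises to a double bond, C9-C1 drops to a single bond, and C1-C7 rises to a double bond. At the transition state the reacting atoms form a ring of six atoms: C6, C9, C1, C7, H7 and H6.

What would one expect from the structures alone? The forecaster reasoned that six electrons move around a closed loop and that the path should therefore run in a single stage. It reasoned that two strong bonds to hydrogen are traded for one bond between the hydrogens and one new pi bond, so the products should lie high and the barrier should be high as well. From that cost the forecaster concluded that the transition state would come late. The forecaster mistakenly thought that neither departing hydrogen is much activated, when in fact both are allylic. It reasoned that the methyl group on C1 would make the new double bond to C7 the more stabilised one, so C7-H7 should change before C6-H6.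

Two conventions come before any number. For the energies, what follows is electronic energy at B3LYP-D3(BJ)/def2-SVP in the gas phase wherever nothing else is named, with each barrier counted from the minimum at the reactant end of the path. For the bonds, bond orders are Wiberg bond orders in the IAO basis and charges are IAO charges.

Where do the two hydrogens stand on the way up? The thing to look at is the distance between H7 and H6, set beside the two bonds that tie them to carbon: 25% into the stretch of the path in which the bonds change, the electronic energy at B3LYP-D3(BJ)/def2-SVP in the gas phase stands at 57.7 kcal/mol above the minimum at the reactant end of the path; H7-H6 is 1.14 Å long (bond order 0.26), C6-H6 is 1.46 Å long (0.64), C7-H7 is 1.42 Å long (0.64).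

Do the two bonds from carbon to hydrogen go one by one? On the sequence, the blind forecast that C7-H7 would change before C6-H6 along the path does not hold: along the path C6-H6 and C7-H7 change together.

How high is the top of the path? The calculation finds a barrier of 66.2 kcal/mol in electronic energy above the minimum at the reactant end of the path at B3LYP-D3(BJ)/def2-SVP in the gas phase. On the same geometry the second method yields a barrier of 72.3 kcal/mol in electronic energy above the minimum at the reactant end of the path at ωB97M-V/def2-TZVP//B3LYP-D3(BJ)/def2-SVP in the gas phase. As to the height, the blind forecast of 63.0 kcal/mol for the barrier in electronic energy above the minimum at the reactant end of the path at B3LYP-D3(BJ)/def2-SVP in the gas phase was 3.2 kcal/mol too low.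

Where along the bond changes does that top lie? The blind forecast that the transition state would be late holds: judged by how far the bond changes have come, the transition state is late.

What remains at the product end? There the pair of hydrogens is to be compared with its distances to C6 and C7: 100% into the stretch of the path in which the bonds change, the electronic energy at B3LYP-D3(BJ)/def2-SVP in the gas phase stands at 52.7 kcal/mol above the minimum at the reactant end of the path; H7-H6 is 0.79 Å long (bond order 0.93), C6-H6 is 2.24 Å long (0.04), C7-H7 is 2.13 Å long (0.05).

Is there any halt between the two ends? For the shape of the path, the blind forecast that the path would run in one stage holds: the path runs in one stage.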